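Read from the left, the drawn reaction puts an acetyl group on one nitrogen, a methyl group on the neighbouring nitrogen and a methylselanyl group on one alkene carbon: `CC(=O)[N-:1][N+:2](C)=[CH2:6].C[Se][CH:7]=[CH2:5]>>C[Se][C@@H:7]1[N:1](C(C)=O)[N:2](C)[CH2:6][CH2:5]1`. As drawn, from left to right, this step is a 1,3-dipolar cycloaddition of an azomethine imine to an alkene. The azomethine imine, `CC(=O)[N-:1][N+:2](C)=[CH2:6]`, offers a chain of three atoms, N1, N2 and C6. N1 bears the acetyl group through its carbonyl carbon and carries the formal negative charge. N2 bears the methyl group and the formal positive charge, and it is doubly bonded to C6, a methylene end with two hydrogens and no other substituent. The alkene, `C[Se][CH:7]=[CH2:5]`, offers two reacting atoms. C7 bears the selenium of the methylselanyl group and one hydrogen, and C5 is an unsubstituted methylene end. Each end of the chain meets one end of the alkene: C6 is paired with C5, and N1 with C7. Two bonds form, C6-C5 and N1-C7. C6-N2 drops to a single bond, and C5-C7 drops to a single bond. The bond between the two nitrogens stays in place, and the acetyl, methyl and methylselanyl groups stay on the atoms that bore them. The transition state of this step has the exo shape. The product, `C[Se][C@@H:7]1[N:1](C(C)=O)[N:2](C)[CH2:6][CH2:5]1`, is a neutral five-membered ring with its two nitrogens adjacent, and both formal charges are gone. C7 is now a stereocentre bearing N1, C5, selenium and hydrogen, and the product is drawn with one configuration there. The geometries come from B3LYP-D3(BJ)/def2-SVP; the barriers, electronic energies in the gas phase, count from the separated molecules. From B3LYP-D3(BJ)/def2-SVP to ωB97M-V/def2-TZVP this step's barrier goes from 6.4 kcal/mol to 12.9 kcal/mol: by +6.5 kcal/mol. Among the 95 steps of its class computed alike the median move is +5.7 kcal/mol; between +5.0 kcal/mol and +7.1 kcal/mol lie eight of ten: this step lies inside that span. In eight of ten or more of these steps the class's median, added to the barrier at B3LYP-D3(BJ)/def2-SVP, gave the barrier at ωB97M-V/def2-TZVP to within 1.4 kcal/mol: on a next step of the class computed alike allow for that much. This step's own sum, 12.1 kcal/mol, misses its barrier at ωB97M-V/def2-TZVP by 0.8 kcal/mol: within the allowance.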